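We begin with what the forecaster could see: the drawn structures and the bonds that change, and no computed number of any kind. So let us put the same drawing on the board and stand where it stood: `N(=O)c1c([nH]c2c1cccc2)-c1c2cc(c(Cl)cc2[nH][c:8]1[O-:2])Cl.[CH3:5][Br:4]>>c1ccc2c([nH]c(-c3[c:8]([O:2][CH3:5])[nH]c4c3cc(c(c4)Cl)Cl)c2N=O)c1.[Br-:4]`.

The change drawn is a halide displacement at carbon by an aryloxide.

We read the drawing slowly. O2 bears the formal negative charge and is bonded to C8, in a ring that holds an N-H group. That ring is fused to a benzene ring with two chlorines, and the carbon next to C8 bears an indole unit carrying a nitroso group. C5 is the methyl carbon, bonded to Br4. O2-C5 forms and C5-Br4 breaks.

Now the forecaster's thinking. The forecaster pictured a single backside displacement at C5. It reasoned that the charge on O2 would spread into the ring through C8. It thought that the chlorines and the nitroso-bearing indole would draw off further charge. It also reasoned that twisting between the two rings would have to be paid for as charge moved toward bromide. The forecaster concluded that O2 should act as a weak oxygen nucleophile. It expected a barrier clearly above that of simple alkoxides, and it guessed a single figure for that barrier. The forecaster reasoned that a poor nucleophile should give a fairly central to slightly late transition state. It guessed one length for each of the two changing bonds on that reasoning.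

Now we turn to the calculation. Both energies and geometries rest on a neural network potential named OrbMol v2. On the board we note that gas-phase electronic energy is meant, measured from the complex of both partners, save where noted.

How high is the climb? This step has a barrier that comes to 22.5 kcal/mol. The blind guess of 19.0 kcal/mol for the barrier lay 3.5 kcal/mol too low. The path started from one initial conformer.

What do the bonds look like at the transition state? One more convention comes first: bond orders (Wiberg) and charges come from GFN2-xTB. We read an O2-C5 bond order of 0.34 in the transition state, beside a C5-Br4 bond order of 0.57. At the other neighbour of O2 we find a C8-O2 bond order of 1.43.

What about the two partners? Here the substrate has given up charge at the transition state, and the bromomethane has taken up charge at the transition state.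

Lengths are the last thing on our list. For the bond that breaks, we write down C5-Br4 at 1.96 Å at the start of the path, and next to it C5-Br4 at 2.41 Å at the saddle point. The guess of 2.35 Å for C5-Br4 proved 0.06 Å too short.

For the bond that forms, the board gets O2-C5 at 1.43 Å at the path's product end, and beside it O2-C5 at 1.96 Å at the transition state. The forecast of 1.93 Å for O2-C5 turned out 0.03 Å too short. The potential approximates ωB97M-V with def2-TZVPD.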